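In the alkene `CN(C)C(=O)[C:3]1=[CH:5]CCC1`, C3 carries the dimethylamide group and belongs to a five-membered carbocycle. C5, the other end of the double bond, bears one hydrogen. The second molecule, `[N-:2]=[N+:4]=[O:1]`, has N2 at one end, O1 at the other and N4 in the middle.

The step is drawn as `[N-:2]=[N+:4]=[O:1].CN(C)C(=O)[C:3]1=[CH:5]CCC1>>CN(C)C(=O)[C@:3]12CCC[C@H:5]1[N:2]=[N:4][O:1]2`.

The step drawn here, read from left to right, is a 1,3-dipolar cycloaddition of nitrous oxide to an alkene.

O1-C3 and N2-C5 are the new bonds. C3-C5 drops to a single bond, and so does O1-N4. A ring of five atoms closes, made of O1, N4, N2, C5 and C3.

How high should the climb be? The forecaster reasoned that nitrous oxide was a poor partner for an ordinary alkene. Its frontier orbitals were thought to lie far from those of the alkene. Bending the linear unit should cost energy on the way to the transition state. The amide group on C3 was expected to offer no help, since it should draw electron density from the alkene.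

How much energy should the step release? Two new sigma bonds in exchange for two pi bonds should make it run downhill. The forecaster judged that fusing two five-membered rings would take some of that back. Losing the conjugation between amide and alkene should take away some more.

Now to the energies: unless something else is named, an energy here is an electronic energy at ωB97M-V/def2-TZVP on geometries from B3LYP-D3(BJ)/def2-SVP in the gas phase and a barrier is counted from the separated molecules. The calculation finds a 27.8 kcal/mol barrier at ωB97M-V/def2-TZVP//B3LYP-D3(BJ)/def2-SVP in the gas phase, in electronic energy, above the separated molecules. The blind forecast of 29.0 kcal/mol for the barrier in electronic energy above the separated molecules at ωB97M-V/def2-TZVP//B3LYP-D3(BJ)/def2-SVP in the gas phase turned out 1.2 kcal/mol too high, which counts as a hit.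

What does the kind of energy do to this barrier? Zero-point energy is the vibrational energy that a molecule keeps even in its lowest state. With that term included, the saddle point stands at a 28.7 kcal/mol barrier at ωB97M-V/def2-TZVP//B3LYP-D3(BJ)/def2-SVP in the gas phase, in electronic energy with zero-point energy, above the separated molecules. Enthalpy comes next, with a 28.0 kcal/mol barrier at ωB97M-V/def2-TZVP//B3LYP-D3(BJ)/def2-SVP in the gas phase, in enthalpy, above the separated molecules.

Free energy opens the next question. The harmonic treatment gives a 40.1 kcal/mol barrier at ωB97M-V/def2-TZVP//B3LYP-D3(BJ)/def2-SVP in the gas phase, in free energy (harmonic, 1 atm), above the separated molecules. A different handling of the low modes yields a 40.3 kcal/mol barrier at ωB97M-V/def2-TZVP//B3LYP-D3(BJ)/def2-SVP in the gas phase, in free energy (low modes after Grimme, 1 atm), above the separated molecules.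

The standard state is the remaining choice. The harmonic treatment then leaves a 38.2 kcal/mol barrier at ωB97M-V/def2-TZVP//B3LYP-D3(BJ)/def2-SVP in the gas phase, in free energy (harmonic, 1 M), above the separated molecules. The other handling of the low modes arrives at a 38.4 kcal/mol barrier at ωB97M-V/def2-TZVP//B3LYP-D3(BJ)/def2-SVP in the gas phase, in free energy (low modes after Grimme, 1 M), above the separated molecules.

Where does the step lead? The path ends with a -14.7 kcal/mol reaction energy at ωB97M-V/def2-TZVP//B3LYP-D3(BJ)/def2-SVP in the gas phase, in electronic energy, between the minima at the two ends of the path. The same path shows a -9.4 kcal/mol reaction energy at B3LYP-D3(BJ)/def2-SVP in the gas phase, in electronic energy, between the minima at the two ends of the path. The step has a -16.6 kcal/mol reaction energy at ωB97M-V/def2-TZVP//B3LYP-D3(BJ)/def2-SVP in the gas phase, in electronic energy, between the separate, relaxed molecules of the two sides. The blind forecast of -22.0 kcal/mol for the reaction energy in electronic energy between the separate, relaxed molecules of the two sides at ωB97M-V/def2-TZVP//B3LYP-D3(BJ)/def2-SVP in the gas phase turned out 5.4 kcal/mol too low.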